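The bonds to be made and broken are named by the atom labels of the reaction as drawn: `O=[N+]([O-])c1ccc([N:5]=[N+:4]=[N-:1])cc1.C[C:8]#[C:9]Br>>C[c:8]1[n:5](-c2ccc([N+](=O)[O-])cc2)[n:4][n:1][c:9]1Br`. As drawn, from left to right, this step is a 1,3-dipolar cycloaddition of an azide to an alkyne.

The left side holds two molecules. One is para-nitrophenyl azide, with a chain of three nitrogen atoms, N5, N4 and N1, that has a formal positive charge on N4 and a formal negative charge on N1. The other is an alkyne of three carbon atoms that also carries a bromine atom, with its triple bond between C8 and C9. The right side holds one molecule, a triazole, with a five-membered ring of three nitrogen atoms and two carbon atoms. Two bonds form, N5-C8 and N1-C9, and these close the ring. N5-C8 joins the nitrogen that carries the aryl ring to the carbon that carries the methyl group. N1-C9 joins the terminal nitrogen, which carries no substituent, to the carbon that carries the bromine atom. No pair of atoms bonded on the left is parted on the right. The triple bond is gone, and C8-C9 stands on the right as a bond of the ring. The formal charges on N4 and N1 are gone as well.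

Everything here is at B3LYP-D3(BJ)/def2-SVP in the gas phase, the geometries and harmonic frequencies too; the class is one in which two molecules become one; the two reaction energies told here are taken between the separate, relaxed molecules of the two sides, as the product side's energy less the reactant side's. For this step the calculation gives a reaction energy of -70.8 kcal/mol in electronic energy and of -66.7 kcal/mol with zero-point energy: its correction is +4.1 kcal/mol. Zero-point energy is what vibrations hold even at absolute zero; two molecules end as one, so free motion has turned into further vibrations, and the product side holds more zero-point energy. Across all classes, over 22,029 computed steps in which two molecules become one (none larger than 28 non-hydrogen atoms), the median correction is +4.5 kcal/mol, four in five from +3.4 kcal/mol to +5.6 kcal/mol; without a class to go by, the estimate is the electronic reaction energy plus 4.5 kcal/mol, give or take 1.1 kcal/mol. That margin comes from the classes counted, most of them cycloadditions, and holds less often outside them. +4.9 kcal/mol is the median correction of 427 counted steps of this one class; four in five of them lie from +4.3 kcal/mol to +5.3 kcal/mol; this step lies under that range. On a further step of the class the estimate of the reaction energy with zero-point energy is its electronic reaction energy plus 4.9 kcal/mol, give or take 0.6 kcal/mol (how far that range reaches from its median); the two margins come from how far the corrections scatter; the error of the level itself is in neither. For this step the coarser estimate is -66.3 kcal/mol, the computed value -66.7 kcal/mol: 0.4 kcal/mol away, inside the coarser rule's margin of 1.1 kcal/mol. The class's rule, worked likewise: -70.8 kcal/mol plus 4.9 kcal/mol gives -65.9 kcal/mol, 0.8 kcal/mol from the computed -66.7 kcal/mol, outside the class's margin of 0.6 kcal/mol; here the coarser rule comes nearer.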